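`CO[c:1]1[cH:2][cH:7]o[cH:3]1.COC(=O)[CH:8]=[O:4]>>COC(=O)[C@@H:8]1[C@@H:7]2O[C@@H:3]([C:1](OC)=[CH:2]2)[O:4]1` The drawing shows a five-membered furan ring bearing a methoxy group and an aldehyde whose carbonyl carbon carries a methyl ester group. Two bonds form, C7-C8 and C3-O4, and they join the two furan carbons next to the ring oxygen to the aldehyde group, giving a bicyclic product with an oxygen bridge. In the calculation at the reactant end of the path the two partners lie side by side in one complex.

In e, and in the order reactant end of the path, transition state, product end, the labelled atoms bear these IAO charges, at B3LYP-D3(BJ)/def2-SVP: C7 0.01, 0.05, 0.08; C2 -0.23, -0.20, -0.25; C1 0.16, 0.19, 0.17; C3 -0.07, 0.13, 0.24; C8 0.22, 0.07, 0.03; O4 -0.33, -0.47, -0.41. C8 is the aldehyde carbon, next to the ester group, and O4 is the oxygen doubly bonded to it; among the labelled atoms C8 and O4 have become more negative on the way to the transition state, by 0.15 e and 0.14 e, more than any other. C3 is the furan carbon that stands between the ring oxygen and the carbon bearing the methoxy group, and among the labelled atoms C3 has become more positive by 0.20 e on the way to the transition state, more than any other.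

Once more in the order reactant end of the path, transition state, product end, the bonds that change have these Wiberg orders (IAO basis, at B3LYP-D3(BJ)/def2-SVP): C7-C8 0.02, 0.57, 0.93; C3-O4 0.01, 0.39, 0.90; C2-C1 1.21, 1.52, 1.75; C7-C2 1.63, 1.20, 1.01; C1-C3 1.53, 1.17, 0.95; C8-O4 1.94, 1.34, 0.97. C7-C8 is the carbon-carbon link between the unsubstituted side of the furan and the aldehyde carbon, while C3-O4 makes C3 a carbon with two oxygen neighbours in the product; of the bonds that form or break, C7-C8, which forms, has come furthest at the transition state, 61% of its change in bond order, and C3-O4, which forms, least, 43%. The synchronicity at the transition state is 0.83: it is counted only over the bonds that form or break (C7-C8 and C3-O4), not over those that only change their order, and 1 would mean that all of them have gone through the same share of their change in bond order. The Wiberg orders of an atom's own changing bonds, summed at the reactant end of the path, then at the transition state, then at the product end: C8 (C7-C8 and C8-O4): 1.96, 1.91, 1.90, with less than 0.10 between the three; O4 (C3-O4 and C8-O4): 1.95, 1.73, 1.87, with its lowest value at the transition state; C3 (C3-O4 and C1-C3): 1.54, 1.56, 1.85, with a value at the transition state that is neither its lowest nor its highest by as much as 0.10. For the exo transition state, in which the ester carbonyl group lies s-trans to the reacting C8-O4 double bond and the reacting atoms form a ring of six atoms, the computed result is a 17.1 kcal/mol barrier in electronic energy above the separated molecules at ωB97M-V/def2-TZVP//B3LYP-D3(BJ)/def2-SVP in the gas phase.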